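`[H]/N=[C:3](/N)[CH2:8][CH:6]=[O:5]`

Start with the bonds. C3-O5 forms. C8-C3 breaks. That is the core of the step, and I hold on to it.

Now the structures. The reactant is `[H]/N=[C:3](/N)[CH2:8][CH:6]=[O:5]`. C3 is the amidine carbon, carrying one imine nitrogen and one amino nitrogen. It is joined to the methylene carbon C8. C8 is joined to C6, the aldehyde carbon, and C6 is double-bonded to O5. The product is `[H]/N=[C:3](/N)[O:5][CH:6]=[CH2:8]`. There C3 hangs on O5, and the carbon chain ends in a vinyl group.

What happens in between the two changes I named? C8-C6 rises to a double bond. C6-O5 drops to a single bond. So the amidine carbon migrates from the carbon end of the three-atom unit to its oxygen end, and the double bond moves over to the other side. Four bonds change, all in the same step.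

What does the saddle point look like? The reacting atoms are C3, C8, C6 and O5. At the saddle point they form a ring of four atoms. The two nitrogens on C3 stay where they are.

The saddle point and the minima on both sides were optimised at B3LYP-D3(BJ)/def2-SVP. Every other level is a single point on those geometries. I need a convention before any energy appears: unless something else is named, an energy here is an electronic energy at B3LYP-D3(BJ)/def2-SVP in the gas phase, and a barrier is counted from the minimum at the reactant end of the path.

Now my questions. How high is the barrier of this migration? How far does the number differ from level to level? What does the step cost between its two minima?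

I take the shifts one by one. The same level without its dispersion term comes up now: going from B3LYP-D3(BJ)/def2-SVP to B3LYP/def2-SVP//B3LYP-D3(BJ)/def2-SVP, in electronic energy in the gas phase, moves the barrier, counted from the minimum at the reactant end of the path, by 0.6 kcal/mol, which counts as about the same. Next I turn to another level: going from B3LYP-D3(BJ)/def2-SVP to M06-2X/def2-TZVP//B3LYP-D3(BJ)/def2-SVP, in electronic energy in the gas phase, raises the barrier, counted from the minimum at the reactant end of the path, by 5.1 kcal/mol. One remains: going from B3LYP-D3(BJ)/def2-SVP to ωB97M-V/def2-TZVP//B3LYP-D3(BJ)/def2-SVP, in electronic energy in the gas phase, raises the barrier, counted from the minimum at the reactant end of the path, by 4.3 kcal/mol.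

Now the barriers themselves, in the same order of levels: on the geometries optimised at B3LYP-D3(BJ)/def2-SVP, the saddle point's and those of the minima on both sides, the barrier in electronic energy above the minimum at the reactant end of the path in the gas phase comes to 69.8 kcal/mol at B3LYP-D3(BJ)/def2-SVP, 70.4 kcal/mol at B3LYP/def2-SVP, 74.9 kcal/mol at M06-2X/def2-TZVP and 74.1 kcal/mol at ωB97M-V/def2-TZVP.

The reaction energies get their own turn. For the geometry's own level the calculation finds a reaction energy in electronic energy between the minima at the two ends of the path at B3LYP-D3(BJ)/def2-SVP in the gas phase that comes to 13.0 kcal/mol. With the dispersion term left out I get a reaction energy in electronic energy between the minima at the two ends of the path at B3LYP/def2-SVP//B3LYP-D3(BJ)/def2-SVP in the gas phase that comes to 12.7 kcal/mol. The third entry is a reaction energy in electronic energy between the minima at the two ends of the path at M06-2X/def2-TZVP//B3LYP-D3(BJ)/def2-SVP in the gas phase that comes to 10.2 kcal/mol. The list closes with a reaction energy in electronic energy between the minima at the two ends of the path at ωB97M-V/def2-TZVP//B3LYP-D3(BJ)/def2-SVP in the gas phase that comes to 12.5 kcal/mol.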